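`CC[N:4]=[N+:2]=[N-:7].N#C[C:5](C#N)=[CH2:9]>>CC[N:4]1[N:2]=[N:7][CH2:9][C:5]1(C#N)C#N`

`CSc1ccc([N:4]=[N+:2]=[N-:7])cc1.N#C[C:5](C#N)=[CH2:9]>>CSc1ccc([N:4]2[N:2]=[N:7][CH2:9][C:5]2(C#N)C#N)cc1`

The two reactions shown share their class: either one, taken from left to right as drawn, is a 1,3-dipolar cycloaddition of an azide to an alkene.

The single change between the two structures is the group on N4: an ethyl group in the ethyl member, a 4-(methylthio)phenyl group in the 4-(methylthio)phenyl member. The left-hand side of each reaction has two separate molecules. One is the azide, a chain of three nitrogens, N4, N2 and N7, with a positive formal charge on N2 and a negative one on N7. The other is the alkene, the same in both members: C5 carries two cyano groups and is double-bonded to C9, a methylene end. The right-hand side has one molecule, built around a ring of five atoms: N4, N2, N7, C9 and C5. The bonds that the right-hand side has and the left-hand side has not are N4-C5 and N7-C9. In both members, N4-N2 drops to a single bond, and C5-C9 drops to a single bond. The formal charges on N2 and N7 are gone on the right. The changed group sits directly on N4, an atom whose bonds change, on each side: at the end of the nitrogen chain on the left, on a ring nitrogen on the right. In the ethyl member, a methylene carbon of the group is bonded to N4. In the 4-(methylthio)phenyl member, a carbon of the benzene ring is bonded to N4, and the methylthio group stands on the opposite ring carbon, further off.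

Two reaction energies within 1.0 kcal/mol of each other are too close to call; otherwise the more negative one is named as the lower; the reaction energies compared are electronic ones, for the gas phase; the same structures, those optimised at B3LYP-D3(BJ)/def2-SVP, are used at both levels; one definition serves both members: right-hand side less left-hand side, taken between the separate, relaxed molecules of the two sides.

For the reaction energy at M06-2X/def2-TZVP the calculation returns -20.6 kcal/mol for the ethyl member and -16.7 kcal/mol for the 4-(methylthio)phenyl member; the difference comes to 3.9 kcal/mol, and the lower value belongs to the ethyl member.

The ethyl member has a reaction energy of -24.1 kcal/mol at ωB97M-V/def2-TZVP, the 4-(methylthio)phenyl member one of -20.5 kcal/mol: a difference of 3.6 kcal/mol, and the ethyl member lies lower.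

Subtracting the ethyl member's reaction energy from the 4-(methylthio)phenyl member's gives the energy of a formal exchange: the 4-(methylthio)phenyl member's reaction forwards, the ethyl member's backwards.

Putting ωB97M-V/def2-TZVP in place of M06-2X/def2-TZVP shifts the ethyl member's reaction energy by -3.5 kcal/mol and the 4-(methylthio)phenyl member's by -3.8 kcal/mol; the difference was +3.9 kcal/mol and becomes +3.6 kcal/mol: a change of 0.3 kcal/mol.

From 758 reactions of this class 837 pairs were formed and counted: this change of level shifts a reaction energy by 3.3 kcal/mol and the difference within a pair by 0.2 kcal/mol, median sizes; in eight pairs out of ten the difference changes by at most 0.4 kcal/mol; for the 538 pairs that can be ranked at M06-2X/def2-TZVP, the ranking at ωB97M-V/def2-TZVP is the same in 514, reversed in none and too close to call in 24; this pair was itself counted for the class.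

On a further pair from this class, estimate the difference at ωB97M-V/def2-TZVP by the one at M06-2X/def2-TZVP; eight times out of ten the two lie within 0.4 kcal/mol; of the 538 ranked pairs the ranking survives in 514; single reaction energies are shifted at least twice as much, 3.3 kcal/mol against 0.2 kcal/mol in the median; the accuracy of either level is not what these counts test.

For this pair the rule is off by 0.3 kcal/mol, a miss within the 0.4 kcal/mol that covers eight pairs in ten; the ethyl member stays the lower member, at M06-2X/def2-TZVP and at ωB97M-V/def2-TZVP.

How often such an estimate holds was counted on some computed cases of the class; for further cases it may hold less often.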